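Which groups sit at the reacting atoms? In `C[N+:1](C)([CH2:7][CH3:2])[CH-:6][c:4]1ccncc1` the cationic nitrogen N1 bears two methyl groups, an ethyl group joined through C7, and the carbanion carbon C6. C6 carries a pyridine ring, joined through its carbon C4. The terminal carbon of the ethyl group, C2, holds H2.

What does the step do to these atoms? It is drawn as `C[N+:1](C)([CH2:7][CH3:2])[CH-:6][c:4]1ccncc1>>[CH2:2]=[CH2:7].C[N:1](C)[CH2:6][c:4]1ccncc1`. As drawn, from left to right, this step is an alpha',beta elimination of a free ammonium ylide over five centres, the ylide carbon taking the beta hydrogen, giving an alkene and a tertiary amine. Read from the two sides, H2-C6 forms, H2-C2 breaks, C7-N1 breaks, and C2-C7 rises to a double bond.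

How high should the barrier be, and how much energy should the step release? The forecaster reasoned that the pyridine ring would delocalize the lone pair on C6 and make C6 a weaker internal base. That should raise the barrier and trim the energy released. The forecaster expected the ammonium nitrogen to leave easily once H2 began to move. The forecaster reasoned that the new bond at C6, the new pi bond and the loss of both charges would drive the reaction, and it judged that the loss of C7-N1 and H2-C2 would offset part of that drive. The forecaster expected the barrier of a concerted cyclic elimination from a stabilised ylide, and it expected a clearly downhill reaction.

What does the calculation give for the barrier? Unless something else is named, an energy here is an electronic energy at ωB97M-V/def2-TZVP on geometries from B3LYP-D3(BJ)/def2-SVP in the gas phase, and a barrier is counted from the reactant at its lowest located minimum. Reaching the saddle point takes a barrier of 21.8 kcal/mol in electronic energy above the reactant at its lowest located minimum at ωB97M-V/def2-TZVP//B3LYP-D3(BJ)/def2-SVP in the gas phase. The blind forecast of 27.0 kcal/mol for the barrier in electronic energy above the reactant at its lowest located minimum at ωB97M-V/def2-TZVP//B3LYP-D3(BJ)/def2-SVP in the gas phase was 5.2 kcal/mol too high.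

From where else can the climb be counted? The minimum at the reactant end of the path is a starting point of its own, and from there the calculation has a barrier of 21.8 kcal/mol in electronic energy above the minimum at the reactant end of the path at ωB97M-V/def2-TZVP//B3LYP-D3(BJ)/def2-SVP in the gas phase.

What do other levels make of the same geometries? With the saddle point and the minima on both sides kept as optimised at B3LYP-D3(BJ)/def2-SVP, the barrier in electronic energy above the reactant at its lowest located minimum in the gas phase comes to 12.1 kcal/mol at B3LYP-D3(BJ)/def2-SVP, 12.7 kcal/mol at B3LYP/6-31G(d), 21.2 kcal/mol at M06-2X/6-311+G(d,p), 15.9 kcal/mol at PBE0-D3(BJ)/def2-TZVP and 21.8 kcal/mol at ωB97M-V/def2-TZVP.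

How does each compare with the level that made the geometries? Going from B3LYP-D3(BJ)/def2-SVP to B3LYP/6-31G(d)//B3LYP-D3(BJ)/def2-SVP, in electronic energy in the gas phase, moves the barrier, counted from the reactant at its lowest located minimum, by 0.6 kcal/mol, which counts as about the same. Next, going from B3LYP-D3(BJ)/def2-SVP to M06-2X/6-311+G(d,p)//B3LYP-D3(BJ)/def2-SVP, in electronic energy in the gas phase, raises the barrier, counted from the reactant at its lowest located minimum, by 9.1 kcal/mol. Then, going from B3LYP-D3(BJ)/def2-SVP to PBE0-D3(BJ)/def2-TZVP//B3LYP-D3(BJ)/def2-SVP, in electronic energy in the gas phase, raises the barrier, counted from the reactant at its lowest located minimum, by 3.8 kcal/mol.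

One more variation concerns the medium. Going from the gas phase to a conductor-like polarizable continuum model of acetonitrile at B3LYP-D3(BJ)/def2-SVP, in electronic energy, raises the barrier, counted from the reactant at its lowest located minimum, by 9.2 kcal/mol, and going from the gas phase to the SMD (solvation model based on density) continuum model of acetonitrile at B3LYP-D3(BJ)/def2-SVP, in electronic energy, raises the barrier, counted from the reactant at its lowest located minimum, by 10.8 kcal/mol. With the second solvent, going from the gas phase to a conductor-like polarizable continuum model of toluene at B3LYP-D3(BJ)/def2-SVP, in electronic energy, raises the barrier, counted from the reactant at its lowest located minimum, by 4.9 kcal/mol, and going from the gas phase to the SMD (solvation model based on density) continuum model of toluene at B3LYP-D3(BJ)/def2-SVP, in electronic energy, raises the barrier, counted from the reactant at its lowest located minimum, by 5.0 kcal/mol.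

Where does the step lead? The path ends with a -26.9 kcal/mol reaction energy in electronic energy between the minima at the two ends of the path at ωB97M-V/def2-TZVP//B3LYP-D3(BJ)/def2-SVP in the gas phase. The geometry's own level gives a -26.3 kcal/mol reaction energy in electronic energy between the minima at the two ends of the path at B3LYP-D3(BJ)/def2-SVP in the gas phase. The separated products carry a -23.3 kcal/mol reaction energy in electronic energy between the separate, relaxed molecules of the two sides at ωB97M-V/def2-TZVP//B3LYP-D3(BJ)/def2-SVP in the gas phase. The blind forecast of -22.0 kcal/mol for the reaction energy in electronic energy between the separate, relaxed molecules of the two sides at ωB97M-V/def2-TZVP//B3LYP-D3(BJ)/def2-SVP in the gas phase was 1.3 kcal/mol too high, which counts as a hit.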